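Question: which bonds change in the reaction `CC(C)(C)O[C:2]1=[CH:6][CH2:9][S:7](=O)(=O)[C@@H:5]1C>>CC(C)(C)O/[C:2](=[CH:5]\C)[CH:6]=[CH2:9].O=[S:7]=O`, and how high is its barrier?

The bonds to break are C5-S7 and C9-S7, and no bond forms between atoms that were apart. C5-C2 rises to a double bond, C6-C9 rises to a double bond, and C2-C6 drops to a single bond.

To see this, read the reactant `C[C@@H:5]1[C:2](OC(C)(C)C)=[CH:6][CH2:9][S:7]1(=O)=O` around its five-membered ring. S7 carries two oxygens and is bonded to two carbons, C5 and C9. C5 is a stereocentre with a methyl group and one hydrogen. It is joined to C2, which bears the tert-butoxy group. C2 is doubly bonded to C6, a ring carbon with one hydrogen, and C6 is singly bonded to C9, the methylene next to sulfur.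

Now remove sulfur from the ring. The carbon atoms C5 and C9 each have a bond to S7 to give up, and each ends in a double bond to its other ring neighbour. The four ring carbons remain joined as an open chain, in the order C5, C2, C6, C9, and that chain is the diene `C=C/C(=C/C)OC(C)(C)C`. Sulfur departs with both of its oxygens as sulfur dioxide, `O=S=O`, so one molecule gives two.

No hydrogen moves. The tert-butoxy group stays on C2, the methyl group stays on C5, and C9 remains a methylene, now at the end of the chain. In the diene, C5 has three neighbours and is a stereocentre no longer. All five bond changes belong to this one step, which passes through one saddle point.

Each number in a solvent rests on single points at the gas-phase geometries, in electronic energy at B3LYP-D3(BJ)/def2-SVP, and is set against the gas phase; the barrier is counted from the minimum at the reactant end of the path; up to 0.5 kcal/mol counts as about the same.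

The calculation finds a barrier of 17.6 kcal/mol in the gas phase.

In acetonitrile the conductor-like model raises the barrier by 0.4 kcal/mol and SMD raises it by 0.5 kcal/mol: both count as about the same as in the gas phase.

In toluene the conductor-like model raises the barrier by 0.4 kcal/mol and SMD raises it by 0.6 kcal/mol: the first counts as about the same as in the gas phase.

Acetonitrile and toluene leave the barrier about where the other does, 0.0 kcal/mol apart, both in the conductor-like model.

By charge is meant the IAO charge.

The labelled atoms are C2, C5, C6, C9 and S7, the atoms of the ring of the reactant as drawn, and at them C5-S7 and C9-S7 break, C5-C2 and C6-C9 rise to double bonds, and C2-C6 drops to a single bond.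

Signs aside, the labelled atoms bear 0.61 e less charge at the transition state than at the reactant end of the path.

Of every 100 steps computed alike whose labelled atoms bear over 0.10 e less charge, signs aside, at the transition state, acetonitrile in the conductor-like model lowers the barrier in 31, leaves it about the same in 35 and raises it in 34: this step is one of the 35 with about the same barrier; in SMD acetonitrile leaves this step's barrier about the same. On the same geometries the more reliable ωB97M-V/def2-TZVP gives this step a gas-phase barrier of 32.4 kcal/mol.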